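`N[C@@:7]1([C:3](=O)O)[CH2:8][C@H:2]1N`

An amino group and a carboxylic acid group share C7, a carbon of the cyclopropane ring in the step `N[C@@:7]1([C:3](=O)O)[CH2:8][C@H:2]1N>>N/[C:7]([CH2:8][C:3](=O)O)=[CH:2]\N`. Its ring neighbour C2 carries a second amino group and one hydrogen, and the third ring atom, C8, is a methylene carbon with two hydrogens. Four carbons take part in this step: C7, C2, C8 and C3, the carbon of the acid group. Steps of two public data sets, computed anew, with the same pattern of forming, breaking and order-changing bonds between the same elements make up its class.

What does the reactant look like around C7? The ring is three-membered and made of carbon alone. Within it, C7 is bonded to C2 and C8; outside it, C7 is bonded to C3 and to an amino nitrogen. C7 and C2 are both drawn as stereocentres.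

Which bonds break? Two do. C7-C3 breaks, and the acid group parts from the ring carbon that bears it. C2-C8 breaks, and the ring opens.

Which bond forms? One does. C8-C3 forms, so the acid group is now bonded to the methylene carbon.

What happens between C7 and C2? These two atoms stay bonded, and C7-C2 rises to a double bond.

Which atoms keep what they had? Each amino group stays on its carbon, and the acid group keeps its carbonyl oxygen and its hydroxyl group. C8 keeps two hydrogens and C2 keeps one. Reactant and product are isomers, and both are neutral as drawn.

What is new in the product? It is an open chain: the methylene carbon C8 stands between C7 and the acid group, and the new double bond carries an amino group at each end, drawn cis.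

Barriers from the minimum at the reactant end of the path, in electronic energy, in the gas phase, on geometries optimised at B3LYP-D3(BJ)/def2-SVP. The barrier of this step: 64.7 kcal/mol at B3LYP/def2-SVP; 64.6 kcal/mol at B3LYP-D3(BJ)/def2-SVP; the move, -0.1 kcal/mol. The class's own record, 413 steps computed alike: a median move of -0.5 kcal/mol, eight of ten from -1.3 kcal/mol to +0.1 kcal/mol: this step lies inside that span. A small median move, -0.5 kcal/mol: what counts on a next step of this class computed alike is the allowance, 0.8 kcal/mol around the barrier at B3LYP/def2-SVP with the median added: it held in eight of ten or more of these steps. For this step too the sum came within the allowance: 64.2 kcal/mol, 0.4 kcal/mol from its barrier at B3LYP-D3(BJ)/def2-SVP; taken as it is, the barrier at B3LYP/def2-SVP misses that at B3LYP-D3(BJ)/def2-SVP by 0.1 kcal/mol; this step is one of the 413 steps counted.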